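Which bonds have to be made and broken in `O=[CH:4][CH2:3][CH:2]1CC1>>C1C[C:2]1=[CH2:3].O=[CH2:4]`, and what does the barrier of this step come to?

This step is classed by the bonds that change in it: a carbon-hydrogen bond forms, a carbon-carbon bond breaks, a carbon-hydrogen bond breaks and a carbon-carbon single bond becomes a double bond; the other members are steps that start from one molecule, taken from two public data sets and computed anew, that share this pattern. Of a structure only the changing bonds, and which of them have an atom in common, decide on membership; 10 non-hydrogen atoms is the largest member's size.

Take the bonds by their labels: C4-H2 forms, C2-H2 breaks, C4-C3 breaks, and C3-C2 rises to a double bond. The reactant, `O=[CH:4][CH2:3][CH:2]1CC1`, is an aldehyde of five carbons and one oxygen, built from a three-membered carbon ring and a two-carbon chain. C2 is the ring carbon that carries the chain: beside its two ring neighbours it bears H2 and C3. C3 is a methylene carbon with two hydrogens, bonded to C2 and C4. C4 is the aldehyde carbon, with a double bond to oxygen, one hydrogen of its own, and C3 as its one carbon neighbour. C2 and C4 are joined through C3 alone, and H2 stands on C2. At the saddle point C2, C3, C4 and H2 are the reacting atoms, and they form a ring of four atoms. One molecule becomes two. One product, `[CH2:3]=[C:2]1CC1`, is methylenecyclopropane: what is new in it is the double bond from the ring carbon C2 to C3, which is now a terminal methylene carbon, and C2 now bears no hydrogen. The other, `[CH2:4]=O`, is formaldehyde, in which C4 now bears the former H2 beside its own hydrogen.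

B3LYP-D3(BJ)/def2-SVP for energies, geometries and harmonic frequencies alike, an ideal gas at 298.15 K and 1 atm; in this class one molecule passes through the saddle point, and barriers count from the minimum at the reactant end of the path. From electronic to Gibbs free energy a barrier adds three changes: zero-point energy, thermal enthalpy, and entropy times minus the temperature. The electronic barrier of this step, 84.2 kcal/mol, becomes 81.0 kcal/mol in free energy: the correction amounts to -3.2 kcal/mol. Among 270 steps of this class the correction runs from -6.1 kcal/mol to -2.0 kcal/mol in four cases of five, with -3.1 kcal/mol as its median; the step told here lies inside that range. To estimate a further step of this class, take 3.1 kcal/mol off its electronic barrier and expect to be within 3.0 kcal/mol, as for at least four in five counted steps. Here: 81.1 kcal/mol with the median correction, 81.0 kcal/mol by the calculation: 0.1 kcal/mol apart, inside the margin.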